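Student: How high is the barrier of this step, and from where is it counted?

Tutor: Start with the drawing, `C=C[C:6](C(=O)OC)=[N+:9]=[N-:4].FC(F)[C:5]#[CH:7]>>C=C[C@:6]1(C(=O)OC)[N:9]=[N:4][CH:7]=[C:5]1C(F)F`. The diazo carbon C6 carries a vinyl group and an ester group, and it is bonded to N9, which is bonded to the terminal nitrogen N4. In the alkyne, C5 carries a difluoromethyl group and C7 carries a hydrogen. Two bonds form, C6-C5 and N4-C7, so a ring of five atoms closes. C6-N9 drops to a single bond, and the triple bond C5-C7 is drawn double in the product.

As drawn, from left to right, this step is a 1,3-dipolar cycloaddition of a diazo compound to an alkyne.

Before any calculation, a forecaster looked at these structures. The forecaster reasoned that both partners were electron-poor and that their interaction was not strongly activated. It thought that alkynes were stiffer partners than alkenes. It assumed that the ester and vinyl groups on C6 would add some cost at the new carbon-carbon bond. For the overall change, the forecaster expected energy to be released because two new bonds and delocalization in the ring would replace the triple bond and the diazo unit. It judged the lost conjugation between the ester and the diazo carbon to be minor.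

Now we need energies. The setting, unless another is named: electronic energy, ωB97M-V/def2-TZVP//B3LYP-D3(BJ)/def2-SVP, the gas phase, with a barrier measured from the separated molecules. The calculation arrives at a barrier that comes to 17.6 kcal/mol in electronic energy above the separated molecules at ωB97M-V/def2-TZVP//B3LYP-D3(BJ)/def2-SVP in the gas phase. The blind forecast of 15.0 kcal/mol for the barrier in electronic energy above the separated molecules at ωB97M-V/def2-TZVP//B3LYP-D3(BJ)/def2-SVP in the gas phase was 2.6 kcal/mol too low.

The reactant end of the path is a complex of the two partners, which gives us a second starting point. Counted from there, the saddle point stands at a barrier that comes to 23.2 kcal/mol in electronic energy above the complex of the two partners at ωB97M-V/def2-TZVP//B3LYP-D3(BJ)/def2-SVP in the gas phase. Counted from the complex of the two partners the barrier in electronic energy at B3LYP-D3(BJ)/def2-SVP in the gas phase is 7.9 kcal/mol higher than counted from the separated molecules. One caution: in a basis of this size each partner borrows the other's basis functions once the two are close, which lowers the complex and the transition state by a few kcal/mol against the separated molecules (basis-set superposition).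

Now hold the structures still and vary the method. Keeping the structures of the saddle point and of the minima on both sides as B3LYP-D3(BJ)/def2-SVP gave them, the barrier in electronic energy above the separated molecules in the gas phase is 12.4 kcal/mol at B3LYP-D3(BJ)/def2-SVP, 17.4 kcal/mol at M06-2X/6-311+G(d,p), 15.7 kcal/mol at PBE0-D3(BJ)/def2-TZVP, 18.4 kcal/mol at ωB97X-D/6-311+G(d,p) and 17.6 kcal/mol at ωB97M-V/def2-TZVP. Set against the geometry's own level, in electronic energy in the gas phase, the change from B3LYP-D3(BJ)/def2-SVP to M06-2X/6-311+G(d,p)//B3LYP-D3(BJ)/def2-SVP raises the barrier, counted from the separated molecules, by 5.0 kcal/mol. A second comparison runs the same way: in electronic energy in the gas phase, the change from B3LYP-D3(BJ)/def2-SVP to PBE0-D3(BJ)/def2-TZVP//B3LYP-D3(BJ)/def2-SVP raises the barrier, counted from the separated molecules, by 3.3 kcal/mol. The third one completes the set: in electronic energy in the gas phase, the change from B3LYP-D3(BJ)/def2-SVP to ωB97X-D/6-311+G(d,p)//B3LYP-D3(BJ)/def2-SVP raises the barrier, counted from the separated molecules, by 6.0 kcal/mol.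

Solvent comes last. Here, at B3LYP-D3(BJ)/def2-SVP, in electronic energy, a conductor-like polarizable continuum model of toluene in place of the gas phase raises the barrier, counted from the separated molecules, by 1.1 kcal/mol. With the other treatment of that solvent, at B3LYP-D3(BJ)/def2-SVP, in electronic energy, the SMD (solvation model based on density) continuum model of toluene in place of the gas phase moves the barrier, counted from the separated molecules, by 1.0 kcal/mol: the two values count as about the same. Acetonitrile comes next, and at B3LYP-D3(BJ)/def2-SVP, in electronic energy, a conductor-like polarizable continuum model of acetonitrile in place of the gas phase raises the barrier, counted from the separated molecules, by 2.0 kcal/mol. With its other treatment, at B3LYP-D3(BJ)/def2-SVP, in electronic energy, the SMD (solvation model based on density) continuum model of acetonitrile in place of the gas phase raises the barrier, counted from the separated molecules, by 1.4 kcal/mol.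

Where does the step lead? The path shows a reaction energy that comes to -35.6 kcal/mol in electronic energy between the minima at the two ends of the path at B3LYP-D3(BJ)/def2-SVP in the gas phase. It also shows a reaction energy that comes to -40.1 kcal/mol in electronic energy between the minima at the two ends of the path at ωB97M-V/def2-TZVP//B3LYP-D3(BJ)/def2-SVP in the gas phase. The two sides show a reaction energy that comes to -45.8 kcal/mol in electronic energy between the separate, relaxed molecules of the two sides at ωB97M-V/def2-TZVP//B3LYP-D3(BJ)/def2-SVP in the gas phase. The blind forecast of -40.0 kcal/mol for the reaction energy in electronic energy between the separate, relaxed molecules of the two sides at ωB97M-V/def2-TZVP//B3LYP-D3(BJ)/def2-SVP in the gas phase was 5.8 kcal/mol too high.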